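`C[NH:3]C[CH:6]=[O:5].C[CH:4]=O`

Before any number, what has to happen to the bonds? N3-C4, C6-H4 and O5-H3 are the new bonds that form. C4-H4 and N3-H3 are the old bonds that break. C6-O5, drawn double in the aldehyde group of the amine, drops to a single bond.

The starting molecules are `C[NH:3]C[CH:6]=[O:5]` and `C[CH:4]=O`, and the product is `C[C:4](=O)[N:3](C)C[CH2:6][OH:5]`. Read from the drawings, N3 gives up H3 and takes C4. C4 gives up H4, which ends on C6, and O5 picks up H3. In the product C4 still carries its own carbonyl oxygen and now bears N3 as well, while C6 and O5 have become part of an alcohol end. At the saddle point the reacting atoms form a ring of six: N3, C4, H4, C6, O5 and H3.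

How is such a barrier to be counted, and on which structures? The convention comes before the energies: barriers are counted from the separated molecules; unless something else is named they are given in electronic energy, in the gas phase, at B3LYP-D3(BJ)/def2-SVP.

A sceptic then asks what a single value is worth. What does the same climb come to when other levels are applied to the same optimised structures? What does the dispersion term contribute at the geometry's own level? The calculation finds that on the geometries optimised at B3LYP-D3(BJ)/def2-SVP, the saddle point's and those of the minima on both sides, the barrier in electronic energy above the separated molecules in the gas phase comes to 32.8 kcal/mol at B3LYP-D3(BJ)/def2-SVP, 40.1 kcal/mol at B3LYP/def2-SVP, 37.9 kcal/mol at M06-2X/def2-TZVP and 38.2 kcal/mol at ωB97M-V/def2-TZVP.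

One pair of those levels differs by the dispersion term alone, and at B3LYP-D3(BJ)/def2-SVP, in electronic energy, the D3(BJ) dispersion term lowers the barrier, counted from the separated molecules, by 7.3 kcal/mol.

What remains is the distance of the other two levels from the geometry's own. Taking them in the order already used, in electronic energy in the gas phase, the change from B3LYP-D3(BJ)/def2-SVP to M06-2X/def2-TZVP//B3LYP-D3(BJ)/def2-SVP raises the barrier, counted from the separated molecules, by 5.0 kcal/mol. For the remaining level, in electronic energy in the gas phase, the change from B3LYP-D3(BJ)/def2-SVP to ωB97M-V/def2-TZVP//B3LYP-D3(BJ)/def2-SVP raises the barrier, counted from the separated molecules, by 5.3 kcal/mol.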